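`C[Si](C)(C)/[C:3]([CH:1]=[CH2:2])=[CH:5]/[CH3:6]`

A trimethylsilyl group is bonded to C3, the carbon in the middle of the five-carbon chain C2, C1, C3, C5, C6. C3 also carries a vinyl group, made up of C1 and C2, and a double bond to C5. C5 in turn carries the methyl group C6, and H6 is one of the hydrogens of that methyl group. The two reacting ends of the chain, C6 and C2, therefore stand at equal distance along the chain from the silyl-bearing carbon.

The reaction as drawn is `C[Si](C)(C)/[C:3]([CH:1]=[CH2:2])=[CH:5]/[CH3:6]>>C[Si](C)(C)/[C:3](=[CH:1]/[CH3:2])[CH:5]=[CH2:6]`.

The step drawn here, read from left to right, is a [1,5]-sigmatropic hydrogen shift. The molecules on the two sides of this step are the same, though atoms have changed places: the step is degenerate.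

Reading the two sides against each other, H6-C6 breaks and H6-C2 forms. C1-C2 drops to a single bond and C5-C3 drops to a single bond, while C3-C1 rises to a double bond and C6-C5 rises to a double bond.

The saddle point and the minima on both sides were optimised at B3LYP-D3(BJ)/def2-SVP, and every other level here is a single point on those structures. How high is the barrier at the level of the geometry? And how far does the number differ from level to level? Unless something else is named, an energy here is an electronic energy at B3LYP-D3(BJ)/def2-SVP in the gas phase and a barrier is counted from the reactant at its lowest located minimum.

One level keeps the functional of the geometry and exchanges the basis set. Set against B3LYP-D3(BJ)/def2-SVP, B3LYP-D3(BJ)/6-31G(d)//B3LYP-D3(BJ)/def2-SVP raises the barrier, counted from the reactant at its lowest located minimum, by 1.6 kcal/mol; both barriers are in electronic energy in the gas phase. The next two levels share a functional of their own and differ from each other in basis set. Set against B3LYP-D3(BJ)/def2-SVP, ωB97X-D/6-311+G(d,p)//B3LYP-D3(BJ)/def2-SVP raises the barrier, counted from the reactant at its lowest located minimum, by 3.7 kcal/mol; both barriers are in electronic energy in the gas phase. Set against B3LYP-D3(BJ)/def2-SVP, ωB97X-D/def2-TZVP//B3LYP-D3(BJ)/def2-SVP raises the barrier, counted from the reactant at its lowest located minimum, by 3.8 kcal/mol; both barriers are in electronic energy in the gas phase. The remaining level brings in another functional. Set against B3LYP-D3(BJ)/def2-SVP, ωB97M-V/def2-TZVP//B3LYP-D3(BJ)/def2-SVP raises the barrier, counted from the reactant at its lowest located minimum, by 4.2 kcal/mol; both barriers are in electronic energy in the gas phase.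

What, then, are the barriers themselves, taken in the same sequence? H6 on its way from C6 to C2 faces a 33.6 kcal/mol barrier at B3LYP-D3(BJ)/def2-SVP in the gas phase, in electronic energy, above the reactant at its lowest located minimum. The same saddle point carries a 35.2 kcal/mol barrier at B3LYP-D3(BJ)/6-31G(d)//B3LYP-D3(BJ)/def2-SVP in the gas phase, in electronic energy, above the reactant at its lowest located minimum. Next comes a 37.3 kcal/mol barrier at ωB97X-D/6-311+G(d,p)//B3LYP-D3(BJ)/def2-SVP in the gas phase, in electronic energy, above the reactant at its lowest located minimum. Beside it stands a 37.4 kcal/mol barrier at ωB97X-D/def2-TZVP//B3LYP-D3(BJ)/def2-SVP in the gas phase, in electronic energy, above the reactant at its lowest located minimum. The last of the five is a 37.8 kcal/mol barrier at ωB97M-V/def2-TZVP//B3LYP-D3(BJ)/def2-SVP in the gas phase, in electronic energy, above the reactant at its lowest located minimum.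

What energy separates the two sides of the step? The calculation has a 0.0 kcal/mol reaction energy at B3LYP-D3(BJ)/def2-SVP in the gas phase, in electronic energy, between the reactant and the product, each at its lowest located minimum and a 0.0 kcal/mol reaction energy at B3LYP-D3(BJ)/6-31G(d)//B3LYP-D3(BJ)/def2-SVP in the gas phase, in electronic energy, between the reactant and the product, each at its lowest located minimum. The single points continue with a 0.0 kcal/mol reaction energy at ωB97X-D/6-311+G(d,p)//B3LYP-D3(BJ)/def2-SVP in the gas phase, in electronic energy, between the reactant and the product, each at its lowest located minimum and a 0.0 kcal/mol reaction energy at ωB97X-D/def2-TZVP//B3LYP-D3(BJ)/def2-SVP in the gas phase, in electronic energy, between the reactant and the product, each at its lowest located minimum. Beside them stands a 0.0 kcal/mol reaction energy at ωB97M-V/def2-TZVP//B3LYP-D3(BJ)/def2-SVP in the gas phase, in electronic energy, between the reactant and the product, each at its lowest located minimum.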